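The reaction as drawn is `C(CCCn1c2c(cc(cc2)C)nc1NC(=O)c1ccc(-[c:9]2[n:6][n:10][c:1]([n:8][n:2]2)C)cc1)C.[CH2:11]=[CH:4]OC>>n1c2cc(ccc2n(CCCCC)c1NC(=O)c1ccc([C@@:9]23[CH2:11][C@@H:4]([C@@:1]([N:8]=[N:2]2)([N:10]=[N:6]3)C)OC)cc1)C`. The six-membered ring of the substrate holds four nitrogens and two carbons: C9 carries the benzene ring that bears the amide, and C1 carries a methyl group. In the methyl vinyl ether, C4 bears the methoxy group and C11 is the methylene end.

This is a cycloaddition of an alkene to a tetrazine, as far as the bicycle that still holds nitrogen.

Which bonds have to change? Two bonds form, C9-C11 and C1-C4. C9 takes the methylene end, and C1 takes the carbon with the methoxy group. C11-C4 turns into a single bond. N2-N8 and N10-N6 each rise to a double bond, while C9-N2, C9-N6, N8-C1 and C1-N10 each drop to a single bond. Behind the energies and coordinates stands OrbMol v2, which is a neural network potential. The potential approximates ωB97M-V with def2-TZVPD. A small network taught on similar steps at the potential's target DFT level corrected geometries and energies alike.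

Are the two new bonds equally long at the saddle point? The calculation places C9-C11 at 2.00 Å and C1-C4 at 2.21 Å at the saddle point. How long are these bonds in the product? The optimised structure has C9-C11 measuring 1.55 Å at the path's product end and C1-C4 at 1.56 Å at the path's product end.

What do the bond orders say about the same saddle point? GFN2-xTB yielded the Wiberg bond orders and the charges. The two new bonds carry a bond order of 0.41 for C9-C11 at the saddle and a bond order of 0.25 for C1-C4. The alkene bond shows a bond order of 1.43 for C11-C4.

And the ring of the substrate? Around C9 it has a bond order of 1.17 for C9-N2 and a bond order of 1.19 for C9-N6. Around C1 it has a bond order of 1.24 for N8-C1 and a bond order of 1.24 for C1-N10. The two nitrogen-nitrogen bonds show a bond order of 1.56 for N2-N8 and a bond order of 1.54 for N10-N6.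

Which partner gives electrons? The methyl vinyl ether has given up electron density at the transition state, and the substrate has taken up electron density at the transition state.

How high does the barrier lie, and where does the step end? For the energies, the measure is gas-phase electronic energy, from the complex of both partners. This step has an activation barrier of 21.9 kcal/mol. For the step as a whole, the calculation gives a reaction energy of -10.4 kcal/mol between the path's two minima. The start is one located arrangement of the partners, in one conformer, which need not be the lowest.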